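`COC[C:7]1=[CH:2][C@H:1](c2ccccc2)[S:6](=O)(=O)[CH2:8]1>>COC[C:7](/[CH:2]=[CH:1]\c1ccccc1)=[CH2:8].O=[S:6]=O`

`O=C(C(F)(F)F)[C:7]1=[CH:2][C@H:1](c2ccccc2)[S:6](=O)(=O)[CH2:8]1>>O=C(C(F)(F)F)[C:7](/[CH:2]=[CH:1]\c1ccccc1)=[CH2:8].O=[S:6]=O`

Each of the two reactions drawn here, read from left to right, is a cheletropic loss of sulfur dioxide from a 3-sulfolene to a diene.

The two structures differ in one group, the one on C7: a methoxymethyl group in the methoxymethyl member, a trifluoroacetyl group in the trifluoroacetyl member. In the methoxymethyl member, a methylene carbon links C7 to a methoxy oxygen; in the trifluoroacetyl member, C7 carries a ketone carbonyl whose carbon also bears a trifluoromethyl group. Each reactant is a five-membered cyclic sulfone. Around the ring, S6 is bonded to C1, C1 to C2, C2 to C7, C7 to C8, and C8 back to S6, with the ring double bond at C2-C7. C1 is a stereocentre carrying a phenyl group and one hydrogen, C2 carries one hydrogen, C8 is a methylene carbon, and S6 carries two oxygen atoms. In both members, C1-S6 and C8-S6 break, and no bond forms between atoms that were unbonded. C1-C2 rises to a double bond, C7-C8 rises to a double bond, and C2-C7 drops to a single bond. C7 is an end of neither breaking bond; it stands next to C8, which loses its bond to S6. The products are sulfur dioxide, made up of S6 and its two oxygen atoms, and a diene with the carbon chain C8, C7, C2, C1. In the diene, the phenyl group stays on C1, drawn on the same side of C1-C2 as C7.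

One set of geometries, from B3LYP-D3(BJ)/def2-SVP, serves both levels; the two barriers have one kind of zero: the reactant at its lowest located minimum; electronic energy and the gas phase hold for every barrier here; no lower barrier is named where the two lie within 1.0 kcal/mol. The methoxymethyl member's barrier stands at 19.7 kcal/mol and the trifluoroacetyl member's at 20.9 kcal/mol at B3LYP/def2-SVP: the methoxymethyl member has the lower one, by 1.2 kcal/mol. For the methoxymethyl member the barrier at B3LYP-D3(BJ)/def2-SVP is 19.1 kcal/mol, for the trifluoroacetyl member it is 19.9 kcal/mol: the two lie 0.8 kcal/mol apart, too close to call. Going from B3LYP/def2-SVP to B3LYP-D3(BJ)/def2-SVP, the barrier of the methoxymethyl member moves by -0.6 kcal/mol, that of the trifluoroacetyl member by -1.0 kcal/mol; with its sign, as the trifluoroacetyl member's barrier less the methoxymethyl member's, the gap reads +1.2 kcal/mol and then +0.8 kcal/mol: a move of 0.4 kcal/mol. For the 397 pairs counted in this class, which 293 reactions make up, the same change of level moves a barrier by 0.7 kcal/mol in the median and a pair's gap by 0.5 kcal/mol, sizes without sign; eight of ten gaps move by 1.1 kcal/mol or less; 246 of the pairs have a gap that is called at B3LYP/def2-SVP: at B3LYP-D3(BJ)/def2-SVP the order is kept in 192 of these, turned round in none and too close to call in 54; the count holds this pair too. Should a further pair of this class come up, what the gap is at B3LYP/def2-SVP serves as the estimate at B3LYP-D3(BJ)/def2-SVP, and 1.1 kcal/mol is what eight of ten keep within; the barriers themselves move somewhat further: 0.7 kcal/mol in the median against 0.5 kcal/mol, less than twice as far; none of these numbers says how accurate either level is. The gap of this pair moves by 0.4 kcal/mol, which lies within the 1.1 kcal/mol of eight in ten; the methoxymethyl member has the lower barrier at B3LYP/def2-SVP; at B3LYP-D3(BJ)/def2-SVP the two are too close to call.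

How often such an estimate holds was counted on some computed cases of the class; for further cases it may hold less often.

The barriers are better taken from ωB97M-V/def2-TZVP, which on the same geometries gives 34.7 kcal/mol for the methoxymethyl member and 35.4 kcal/mol for the trifluoroacetyl member.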